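Student: How does the ring of `Nc1ncn[nH]1` come apart into `C#[N+][NH-]` and `N#CN`, and where on the way does the energy peak?

Tutor: Start with the drawing, `N[c:8]1[n:7][cH:3][n:9][nH:4]1`. It is a ring of five atoms: C8, N7, C3, N9 and N4. C8 carries an amino group outside the ring and is bonded to N7 and N4. N4 carries a hydrogen and sits next to N9. C3 carries a hydrogen and lies between N7 and N9. To reach the two products, C8-N4 breaks and N7-C3 breaks. One fragment keeps the amino group, C8 and N7. The other fragment keeps C3, N9 and N4, with formal charges drawn on N9 and N4. No hydrogen changes its place.

Now to what a forecaster who saw only these structures expected. The forecaster reasoned that splitting a stabilised ring into a nitrile and a charge-separated fragment should cost a great deal of energy. It reasoned that the reverse ring closure would need only a small climb, so the forward barrier should be about the reaction energy plus that climb. For the same reason the forecaster expected a late transition state, with both breaking bonds already long. On the sequence, the forecaster argued that the amino group could donate into C8 as the bond to N4 stretches, and that N4 could take up negative character. The other breaking bond was thought to have no such help, so it should change afterwards. The forecaster expected one passage over one transition state, since the second bond would already be weakened once the other had stretched.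

Before we walk the path, two conventions. For the energies, what follows is electronic energy at B3LYP-D3(BJ)/def2-SVP in the gas phase wherever nothing else is named, with each barrier counted from the minimum at the reactant end of the path. For the bonds, by bond order is meant the Wiberg bond order in the IAO basis.

Look at the two ring bonds at a point near the reactant end: 25% into the stretch of the path in which the bonds change, the electronic energy at B3LYP-D3(BJ)/def2-SVP in the gas phase stands at 42.1 kcal/mol above the minimum at the reactant end of the path; C8-N4 is 1.83 Å long (bond order 0.80), N7-C3 is 1.47 Å long (1.07). Next, keep your eye on the same two distances close to the product end of the stretch: 97% into that stretch the energy stands at 85.5 kcal/mol; C8-N4 is 2.62 Å long (bond order 0.05), N7-C3 is 2.34 Å long (0.10).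

Where does the top lie between these points? In the calculation, the transition state comes at 74% of the stretch of the path in which the bonds change. On its position, the blind forecast that the transition state would be late holds: judged by how far the bond changes have come, the transition state is late.

How high is that top? The calculation gives a barrier of 90.0 kcal/mol in electronic energy above the minimum at the reactant end of the path at B3LYP-D3(BJ)/def2-SVP in the gas phase. On the same geometries, a second method gives a barrier of 95.1 kcal/mol in electronic energy above the minimum at the reactant end of the path at ωB97M-V/def2-TZVP//B3LYP-D3(BJ)/def2-SVP in the gas phase. As for the height, the blind forecast of 66.0 kcal/mol for the barrier in electronic energy above the minimum at the reactant end of the path at B3LYP-D3(BJ)/def2-SVP in the gas phase came out 24.0 kcal/mol too low.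

Do the two bonds go one after the other? The calculation finds that C8-N4 reaches half of its change at 37% of the stretch of the path in which the bonds change, while N7-C3 reaches half of its change at 54% of that stretch. On the sequence, the blind forecast that C8-N4 would change before N7-C3 along the path has the numbers leaning in its favour: they put C8-N4 ahead, though not by enough on every measure for a firm call.

Does anything interrupt the passage? On the form of the path, the forecast that the path would run in one stage holds: the path runs in one stage.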